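The methyl member: `C[C:5]1=[CH:4][C@H:3](C)[C:9](=[O:6])[CH2:1]1>>C[C:5](/[CH:4]=[CH:3]/C)=[CH2:1].[C-:9]#[O+:6]`. The formyl member: `C[C@H:3]1[CH:4]=[C:5](C=O)[CH2:1][C:9]1=[O:6]>>C/[CH:3]=[CH:4]/[C:5](C=O)=[CH2:1].[C-:9]#[O+:6]`. Read from left to right, both reactions drawn here are of one class: each is a cheletropic loss of carbon monoxide from a cyclic ketone to a diene.

Same in both: the reactant is a five-membered ring ketone with one double bond in the ring. C9 is the carbonyl carbon, with O6 on it, and sits between C3 and C1. C3 carries a methyl group and one hydrogen, C1 is a ring methylene, and C4-C5 is the ring double bond. In both members C3-C9 and C1-C9 break, and no bond forms. C4-C5 drops to a single bond; C3-C4 rises to a double bond, and so does C5-C1; C9-O6 rises to a triple bond. The one change is the group on C5: a methyl group in the methyl member, a formyl group in the formyl member. C5 is an atom of the ring double bond, next to C1, which is one end of a breaking bond. The products are an open-chain diene, with C1 as its methylene end and the group still on C5, and carbon monoxide, made of C9 and O6.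

The two barriers have one kind of zero: the reactant at its lowest located minimum; the barriers are told in electronic energy, in the gas phase; a gap is called only where it is larger than 1.0 kcal/mol; each structure is the one optimised at B3LYP-D3(BJ)/def2-SVP, whatever the level of its energy. At B3LYP-D3(BJ)/def2-SVP, the methyl member has a barrier of 52.8 kcal/mol and the formyl member one of 49.6 kcal/mol; the formyl member's is the lower by 3.2 kcal/mol. The methyl member's barrier stands at 49.1 kcal/mol and the formyl member's at 46.2 kcal/mol at B3LYP-D3(BJ)/def2-TZVP; between the two lies a gap of 2.9 kcal/mol, the formyl member being the lower. Between B3LYP-D3(BJ)/def2-SVP and B3LYP-D3(BJ)/def2-TZVP the two barriers move by -3.7 kcal/mol (the methyl member) and -3.4 kcal/mol (the formyl member); with its sign, as the formyl member's barrier less the methyl member's, the gap reads -3.2 kcal/mol and then -2.9 kcal/mol: a move of 0.3 kcal/mol. Across 320 counted pairs of 264 reactions in this class, barriers move by 3.4 kcal/mol in the median, gaps by 0.2 kcal/mol, each taken without its sign; in eight of ten pairs the gap moves by 0.5 kcal/mol at most; of the 131 pairs whose gap is called at B3LYP-D3(BJ)/def2-SVP, the order is kept at B3LYP-D3(BJ)/def2-TZVP by 107, turned round by none and too close to call for 24; this pair is one of those counted. Where a further pair of the class comes in, what the gap is at B3LYP-D3(BJ)/def2-SVP serves as the estimate at B3LYP-D3(BJ)/def2-TZVP, and 0.5 kcal/mol is what eight of ten keep within; a single barrier is another matter: its median move, 3.4 kcal/mol, is at least twice the gap's, 0.2 kcal/mol; what is counted is how the change of level carries through a pair, not the error of either level. With 0.3 kcal/mol, the move of this pair's gap lies within the 0.5 kcal/mol that eight of ten keep; the order of the two holds, with the formyl member the lower at B3LYP-D3(BJ)/def2-SVP as at B3LYP-D3(BJ)/def2-TZVP.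

How often such an estimate holds was counted on some computed cases of the class; for further cases it may hold less often.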